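Notes to self, fork first. Both paths start from the same two molecules, the nitrile oxide `CC[C:1]#[N+:6][O-:5]` and the alkene `COC(=O)[C:8](Br)=[CH2:9]`, and both close a ring of five atoms between them. In the nitrile oxide, C1 carries the ethyl group, N6 has the formal plus charge and O5 has the formal minus charge. In the alkene, C8 carries the bromine and the ester group, and C9 is the methylene end. What differs is which alkene carbon goes to which end of the C1, N6, O5 unit.

On the substituted carbon at oxygen path, `CC[C:1]#[N+:6][O-:5].COC(=O)[C:8](Br)=[CH2:9]>>CC[C:1]1=[N:6][O:5][C@@:8](Br)(C(=O)OC)[CH2:9]1`, C1-C9 forms and O5-C8 forms. On the substituted carbon at carbon path, `CC[C:1]#[N+:6][O-:5].COC(=O)[C:8](Br)=[CH2:9]>>CC[C:1]1=[N:6][O:5][CH2:9][C@:8]1(Br)C(=O)OC`, C1-C8 forms and O5-C9 forms. On both, C8-C9 drops to a single bond and C1-N6 drops to a double bond. The products differ in what C8 is bonded to: in `CC[C:1]1=[N:6][O:5][C@@:8](Br)(C(=O)OC)[CH2:9]1` it is bonded to the ring oxygen, in `CC[C:1]1=[N:6][O:5][CH2:9][C@:8]1(Br)C(=O)OC` to the ring carbon C1.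

Open questions. How far have the new bonds come at each transition state? How high is each barrier? Can one path be named over the other? Where do the two transition states differ in charge?

By bond order is meant the Wiberg bond order in the IAO basis, by charge the IAO charge, at B3LYP-D3(BJ)/def2-SVP. Both transition states have the reacting atoms in a ring of five, with the ester carbonyl group s-cis to the reacting C8-C9 double bond.

Which of the two new bonds has come further on the substituted carbon at oxygen path? At the transition state of the substituted carbon at oxygen path, C1-C9 is further along than O5-C8. In figures, C1-C9 has made 35% of its change in bond order at the transition state of the substituted carbon at oxygen path, and O5-C8 has made 16% of its change in bond order.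

Now the other pairing, with C1-C8 and O5-C9 as the new bonds. C1-C8 has made 27% of its change in bond order at the transition state of the substituted carbon at carbon path, and O5-C9 has made 33% of its change in bond order. And where do these saddle points stand on the way from molecules to ring? The transition state is early in both paths.

On to energies. Barriers are counted from the separated molecules; unless something else is named they are given in electronic energy, in the gas phase, at ωB97M-V/def2-TZVP//B3LYP-D3(BJ)/def2-SVP. The calculation finds that the barrier in electronic energy above the separated molecules at ωB97M-V/def2-TZVP//B3LYP-D3(BJ)/def2-SVP in the gas phase on the substituted carbon at oxygen path, 10.7 kcal/mol, and that on the substituted carbon at carbon path, 10.6 kcal/mol, are about the same. As a gap, the barrier in electronic energy above the separated molecules at ωB97M-V/def2-TZVP//B3LYP-D3(BJ)/def2-SVP in the gas phase of the substituted carbon at carbon path and that of the substituted carbon at oxygen path lie 0.1 kcal/mol apart, which counts as about the same. For the verdict, the substituted carbon at carbon path and the substituted carbon at oxygen path lie too close to name a winner.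

Then the charges, one atom at a time. Take C1, the atom that receives a new carbon partner on both paths. The charge on C1 at the transition state of the substituted carbon at oxygen path, 0.04 e, is more negative than that at the transition state of the substituted carbon at carbon path, 0.07 e. At O5, the other end of the unit, the charge on O5 at the transition state of the substituted carbon at oxygen path, -0.31 e, and that at the transition state of the substituted carbon at carbon path, -0.30 e, are about the same.

The two alkene carbons swap partners between the paths, so they are worth reading one path at a time. The optimised structure on the oxygen pairing carries a charge of -0.28 e on C9 at the transition state of the substituted carbon at oxygen path and a charge of -0.10 e on C8. Its rival carries a charge of -0.15 e on C8 at the transition state of the substituted carbon at carbon path and a charge of -0.20 e on C9.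

What about the two rings once closed? The reaction energy in electronic energy between the separate, relaxed molecules of the two sides at ωB97M-V/def2-TZVP//B3LYP-D3(BJ)/def2-SVP in the gas phase on the substituted carbon at oxygen path, -50.4 kcal/mol, is lower than that on the substituted carbon at carbon path, -47.0 kcal/mol.

Back to the barriers for a closing line: the barrier in electronic energy above the separated molecules at B3LYP-D3(BJ)/def2-SVP in the gas phase on the substituted carbon at oxygen path, 5.5 kcal/mol, and that on the substituted carbon at carbon path, 6.2 kcal/mol, are about the same.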